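B: Which new bond is the shorter at the transition state of `[n:9]1[n:8][c:4]([n:10][n:1][c:5]1-c1ccc(C(=O)Nc2cc(ccc2)Cn2ccnc2)cc1)C.O(C)[CH:11]=[CH2:6]>>[N:9]1[C@:5]2(c3ccc(C(Nc4cccc(c4)Cn4ccnc4)=O)cc3)[CH2:6][C@H:11](OC)[C@:4]([N:8]=1)([N:10]=[N:1]2)C`?

A: As drawn, the step is a cycloaddition of an alkene to a tetrazine, as far as the bicycle that still holds nitrogen.

B: Take me through the substrate.

A: The substrate holds a six-membered ring of four nitrogens and two carbons. C4 bears a methyl group. C5 bears a benzene ring, and that ring carries an amide group at the opposite position. The amide nitrogen carries a second benzene ring, and a five-membered ring with two nitrogens hangs from that one through a methylene group.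

B: And the methyl vinyl ether?

A: C6-C11 is its double bond. C11 bears the methoxy group, and C6 is a methylene end.

B: Which bonds have to change?

A: C5-C6 forms, and C4-C11 forms. C4 and C5 stand opposite each other in the ring, so the two carbons of the ether bridge it. In the product, C6-C11 is a single bond, while N8-N9 and N1-N10 are double bonds.

B: The methoxy-bearing C11 goes to the methyl-bearing C4, and the methylene end C6 goes to the aryl-bearing C5. With two such different pairs, do the new bonds share one length at the saddle point?

A: C4-C11 in the transition structure, 2.20 Å, is longer than C5-C6, 2.00 Å. The product has C5-C6 at 1.55 Å at the path's end and C4-C11 at 1.56 Å at the end of the path.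

B: What do the bond orders add?

A: GFN2-xTB yielded the Wiberg bond orders and the charges. The new bonds show C5-C6 with a bond order of 0.41 at the saddle point and C4-C11 with a bond order of 0.26. The double bond of the ether shows C6-C11 with a bond order of 1.43. The two nitrogen pairs show N8-N9 with a bond order of 1.54 and N1-N10 with a bond order of 1.56.

B: And the ring bonds around the two carbons that gain new partners?

A: Around C5 the ring has N9-C5 with a bond order of 1.19 and C5-N1 with a bond order of 1.17. Around C4 it has C4-N8 with a bond order of 1.24 and C4-N10 with a bond order of 1.24.

B: Which partner gives electrons?

A: The methyl vinyl ether has given up electron density at the saddle point, and the substrate has taken up electron density at the saddle point.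

B: How high is the barrier?

A: Barriers count from the partners' complex, as gas-phase electronic energy. Behind both geometries and energies stands a neural network potential named OrbMol v2. The potential mimics ωB97M-V with def2-TZVPD. A small network taught on related steps at the potential's target DFT level corrected both geometries and energies. The calculation finds an activation barrier of 21.9 kcal/mol. Just one starting conformer and arrangement of the partners was followed.

B: And where does the step finish?

A: The bicycle that holds nitrogen comes out with a -10.2 kcal/mol reaction energy between the minima at either end.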